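The drawings come first: the methoxymethyl member is `COC[C:3]([O:9][CH2:5][CH:2]=[CH2:1])=[CH2:4]>>COC[C:3](=[O:9])[CH2:4][CH2:1][CH:2]=[CH2:5]`, and the 4-nitrophenyl member is `O=[N+]([O-])c1ccc([C:3]([O:9][CH2:5][CH:2]=[CH2:1])=[CH2:4])cc1>>O=[N+]([O-])c1ccc([C:3](=[O:9])[CH2:4][CH2:1][CH:2]=[CH2:5])cc1`. Which groups sit on or next to the reacting atoms? C3 carries the methoxymethyl group in one member and the 4-nitrophenyl group in the other. C4 is a bare methylene end, and O9 carries the allyl chain, alike in the two members. Does the varied group stand on a bond that is made or broken? C4-C1 forms and O9-C5 breaks, and neither bond ends on C3. C3 is bonded to O9 and to C4, one end each of those two bonds. C3-O9 and C2-C5 each rise to a double bond, and C4-C3 and C1-C2 each drop to a single bond. The group therefore sits on an atom of the ring of six that the reacting atoms form at the transition state.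

What should such a change do? The forecaster pictured negative charge spread over O9 and C4 at the transition state. The 4-nitrophenyl ring should stay in conjugation with the developing carbonyl, and the forecaster mistakenly expected this conjugation to drain some of that density towards the nitro group, though a ring on the middle atom, C3, is cross-conjugated and cannot take up that charge by resonance. On that premise, the ring should stabilize the polarized transition state beyond the neutral reactant. The methoxymethyl group would offer no conjugation, only a weak inductive withdrawal through one carbon. The forecaster expected the lower barrier for the 4-nitrophenyl member, and it guessed a size for the gap.

Unless the sentence names something else, read every energy as electronic energy at ωB97M-V/def2-TZVP on geometries from B3LYP-D3(BJ)/def2-SVP in the gas phase and every barrier as measured from the reactant at its lowest located minimum. The blind forecast that the 4-nitrophenyl member would have the lower barrier holds: the barrier in electronic energy above the reactant at its lowest located minimum at ωB97M-V/def2-TZVP//B3LYP-D3(BJ)/def2-SVP in the gas phase for the methoxymethyl member, 30.5 kcal/mol, is higher than that for the 4-nitrophenyl member, 29.4 kcal/mol. On the size of the gap, the blind forecast of 2.0 kcal/mol for the gap by which the 4-nitrophenyl member would lie below the other, both barriers taken in electronic energy above the reactant at its lowest located minimum at ωB97M-V/def2-TZVP//B3LYP-D3(BJ)/def2-SVP in the gas phase, came out 0.9 kcal/mol too large, which counts as a hit. Going from the 4-nitrophenyl group to the methoxymethyl group on C3, the barrier in electronic energy above the reactant at its lowest located minimum at ωB97M-V/def2-TZVP//B3LYP-D3(BJ)/def2-SVP in the gas phase of the methoxymethyl member lies 1.1 kcal/mol above that of the 4-nitrophenyl member.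

A gap in energy leaves a further question open: what do the two saddle points look like? Here the two bonds that are made and broken need asking about, C4-C1 and then O9-C5. Bond orders are Wiberg bond orders in the IAO basis, at B3LYP-D3(BJ)/def2-SVP. For how far these bonds have come and how evenly they change, the two members are about the same in the mean share of their change in bond order that the two forming and breaking bonds have made, the share of its change in bond order that C4-C1 has made, the share of its change in bond order that O9-C5 has made and the synchronicity, all at the transition state. And where on the path does each saddle point stand? In the calculation, the transition state is central in both members.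

Where does each step end? The reaction energy in electronic energy between the reactant and the product, each at its lowest located minimum at ωB97M-V/def2-TZVP//B3LYP-D3(BJ)/def2-SVP in the gas phase for the methoxymethyl member, -21.0 kcal/mol, is lower than that for the 4-nitrophenyl member, -19.7 kcal/mol.

One doubt is left: how far do the barriers hang on the method? The barrier in electronic energy above the reactant at its lowest located minimum at B3LYP-D3(BJ)/def2-SVP in the gas phase for the 4-nitrophenyl member, 24.2 kcal/mol, is lower than that for the methoxymethyl member, 25.9 kcal/mol.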